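For the step `C[C:5]#[N+:6][N-:9]c1ccccc1.C[CH:2]=[CH2:8]>>C[C:5]1=[N:6][N:9](c2ccccc2)[C@H:2](C)[CH2:8]1`, how high is the barrier, how long are the forming bonds C5-C8 and N9-C2 at the transition state, and where on the path does that transition state lie?

The forecaster pictured a linear dipole with its carbon end at C5 and its anionic nitrogen end at N9. It reasoned that the methyl group on C2 would raise the filled pi orbital of the alkene. It also reasoned that this methyl group would put the largest coefficient of that orbital on the unsubstituted end, C8. The forecaster expected C8 to seek the electrophilic end of the dipole. It reasoned that C5 would carry the larger coefficient in the empty orbital of the dipole and that the C5-C8 union would be the main electronic interaction. The forecaster argued that the phenyl group on N9 would delocalize the lone pair of that nitrogen and that this end would be less eager to bond. From these points it expected a definite length for each forming bond, with N9-C2 clearly the longer of the two.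

The forecaster assumed that this dipole would have a small orbital gap to a simple alkene. It expected the ring closure to be strongly exothermic because two pi bonds would become two sigma bonds in a stable heterocycle. The forecaster concluded that the transition state should resemble the separated molecules and that the new bonds should still be long. It expected the propene unit to be only slightly pyramidalized and the transition state to stand early on the path. The forecaster inferred its barrier from the same two points, counting from the weakly bound complex.

As drawn, from left to right, this step is a 1,3-dipolar cycloaddition of a nitrile imine to an alkene.

Partner A is `C[C:5]#[N+:6][N-:9]c1ccccc1`, which bears C5, N6 and N9, and partner B is `[CH2:8]=[CH:2]C`, which bears C2 and C8. In the dipole, C5 carries a methyl group and is bonded to N6, while N9 carries the phenyl group. The formal charges are plus on N6 and minus on N9. In the alkene, C2 carries the methyl group and C8 is the methylene end. The product `C[C:5]1=[N:6][N:9](c2ccccc2)[C@H:2](C)[CH2:8]1` holds a five-membered ring made of C5, N6, N9, C2 and C8. Its C5-N6 bond is drawn double, where the dipole has it drawn triple. C8-C2 drops to a single bond.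

The geometry comes next, beginning with the carbon end of the new ring. The optimised transition state has C5-C8 at 2.31 Å at the transition state; the forecast of 2.20 Å for C5-C8 proved 0.11 Å too short, which counts as a hit. For the nitrogen end, the same structure has N9-C2 at 2.51 Å. The forecast of 2.45 Å for N9-C2 proved 0.06 Å too short, which counts as a hit. The finished ring has C5-C8 at 1.52 Å at the product end of the path and N9-C2 at 1.48 Å.

How far have the bonds come? Here by bond order is meant the Wiberg bond order in the IAO basis, by charge the IAO charge, at B3LYP-D3(BJ)/def2-SVP. The new bonds stand at a bond order of 0.25 for C5-C8 at the transition state and a bond order of 0.17 for N9-C2. Among the bonds already present in the partners, the same structure has a bond order of 2.12 for C5-N6, a bond order of 1.70 for C8-C2 and a bond order of 1.36 for N6-N9. On the scale of the whole path, C5-C8 has covered 24% of the way to its product bond order, and N9-C2 has covered 18% of the way to its product bond order. The two forming bonds have made 21% of their change in bond order on average, with a synchronicity of 0.84 at the transition state. On the position of the transition state, the blind forecast that the transition state would be early holds: the transition state is early.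

That leaves the energies, and for them the level is PBE0-D3(BJ)/def2-TZVP//B3LYP-D3(BJ)/def2-SVP in the gas phase, the energies are given in electronic energy and a barrier is counted from the complex of the two partners, unless something else is named. The step as a whole carries a reaction energy of -63.3 kcal/mol in electronic energy between the minima at the two ends of the path at PBE0-D3(BJ)/def2-TZVP//B3LYP-D3(BJ)/def2-SVP in the gas phase. What does reaching the transition state cost each partner? The electronic distortion energy of partner B at B3LYP-D3(BJ)/def2-SVP in the gas phase, 2.8 kcal/mol, is smaller than that of partner A, 10.2 kcal/mol. Set against that cost stands an electronic interaction energy of -11.1 kcal/mol between the two distorted partners at the transition state at B3LYP-D3(BJ)/def2-SVP in the gas phase. A first figure for the climb is a 2.0 kcal/mol barrier in electronic energy above the separated molecules at B3LYP-D3(BJ)/def2-SVP in the gas phase. The figure that the question asks for is an 8.7 kcal/mol barrier in electronic energy above the complex of the two partners at PBE0-D3(BJ)/def2-TZVP//B3LYP-D3(BJ)/def2-SVP in the gas phase; the blind forecast of 14.0 kcal/mol for the barrier in electronic energy above the complex of the two partners at PBE0-D3(BJ)/def2-TZVP//B3LYP-D3(BJ)/def2-SVP in the gas phase proved 5.3 kcal/mol too high.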